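Look first at the ring in `C[C:3]1(C)[S:2][CH:6]=[CH:5][CH:9]=[C:4]1C1CCC1`, then at the ring in `C[C:3]1(C)[CH:4]=[CH:9][CH:5]=[CH:6][S:2]1`. What sits where? Each is a six-membered ring containing sulfur, and in each C3 carries two methyl groups and is bonded to S2. The neighbour of C3 on the other side is C4, and there you find the one change: a cyclobutyl group in the first molecule, a hydrogen in the second.

Now draw what happens. The cyclobutyl member runs as `C[C:3]1(C)[S:2][CH:6]=[CH:5][CH:9]=[C:4]1C1CCC1>>C[C:3](C)=[C:4](C1CCC1)/[CH:9]=[CH:5]\[CH:6]=[S:2]`, and the hydrogen member runs as `C[C:3]1(C)[CH:4]=[CH:9][CH:5]=[CH:6][S:2]1>>C[C:3](C)=[CH:4]/[CH:9]=[CH:5]\[CH:6]=[S:2]`. In both, S2-C3 breaks and the ring opens. C3-C4 rises to a double bond, and so do S2-C6 and C9-C5, while C4-C9 and C5-C6 drop to single bonds. The varied group therefore stands on C4, next to C3, the carbon that parts from sulfur.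

What should a cyclobutyl group on C4 do? The forecaster reasoned that it would stabilise an emerging positive allylic fragment as S2-C3 stretched. The forecaster expected it to stabilise the more substituted alkene forming between C3 and C4 as well. A penalty between a methyl group and the cyclobutyl group in the open product would be only partly developed at the transition state. The forecaster concluded that the cyclobutyl member would have the lower barrier, and it guessed a value for the gap.

The level here is ωB97M-V/def2-TZVP//B3LYP-D3(BJ)/def2-SVP in the gas phase and the kind of energy electronic energy, save where another is named; a barrier is measured from the reactant at its lowest located minimum. The blind forecast that the cyclobutyl member would have the lower barrier does not hold: the barrier in electronic energy above the reactant at its lowest located minimum at ωB97M-V/def2-TZVP//B3LYP-D3(BJ)/def2-SVP in the gas phase for the cyclobutyl member, 33.3 kcal/mol, is higher than that for the hydrogen member, 30.9 kcal/mol. On the size of the gap, the blind forecast of 1.5 kcal/mol for the gap by which the cyclobutyl member would lie below the other, both barriers taken in electronic energy above the reactant at its lowest located minimum at ωB97M-V/def2-TZVP//B3LYP-D3(BJ)/def2-SVP in the gas phase, came out 3.9 kcal/mol too large. In the calculation, the barrier in electronic energy above the reactant at its lowest located minimum at ωB97M-V/def2-TZVP//B3LYP-D3(BJ)/def2-SVP in the gas phase of the cyclobutyl member lies 2.4 kcal/mol above that of the hydrogen member.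

So what do the two transition states look like? The charges are IAO charges and the bond orders are of Wiberg's kind, in the IAO basis, at B3LYP-D3(BJ)/def2-SVP. Begin with the bond that breaks and the two atoms at its ends: in the optimised structures, the two members are about the same in the S2-C3 distance, the charge on S2 and the charge on C3, all at the transition state. Where on the path do these structures stand? On the computed path, the transition state is late in both members.

And where does the step end? For the two open products, the calculation finds that the reaction energy in electronic energy between the reactant and the product, each at its lowest located minimum at ωB97M-V/def2-TZVP//B3LYP-D3(BJ)/def2-SVP in the gas phase for the hydrogen member, 17.2 kcal/mol, is lower than that for the cyclobutyl member, 22.0 kcal/mol.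

One comparison remains for you to set beside the first barriers: the barrier in electronic energy above the reactant at its lowest located minimum at B3LYP-D3(BJ)/def2-SVP in the gas phase for the cyclobutyl member, 24.9 kcal/mol, is higher than that for the hydrogen member, 22.6 kcal/mol.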